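Look at the board with me: `C[C:1]1(C)[CH:8]=[C:7](C2OCCO2)[CH:5]=[CH:2][S:3]1>>C[C:1](C)=[CH:8]/[C:7](C1OCCO1)=[CH:5]\[CH:2]=[S:3]`. The ring as drawn has six atoms, one of them sulfur. Two methyl groups sit on C1, and C1 is bonded to S3. That S3-C1 bond breaks. How do the double bonds move? C1-C8 rises to a double bond, C8-C7 drops to a single bond, C7-C5 rises to a double bond, C5-C2 drops to a single bond, and S3-C2 rises to a double bond. You are left with an open chain that ends in a carbon-sulfur double bond.

Now find the group that changes. It sits on C7, next to C8 and C5 and two bonds from C1. C7 gains no bond and loses none. Here it carries a 1,3-dioxolan-2-yl group. In the other member, `CC1(C)C=C(c2cc(F)cc(F)c2)C=CS1`, a 3,5-difluorophenyl group stands in its place, and everything else is the same.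

What would a forecaster say from the structures alone? The forecaster pictured the S3-C1 bond stretching with electron density shifting toward sulfur. It reasoned that partial positive charge would spread over C1, C8 and C7. It thought that a group on C7 should help if it could disperse that charge through a pi system. The forecaster expected the 3,5-difluorophenyl ring to do that despite its two fluorines. It expected the acetal carbon of the 1,3-dioxolan-2-yl group to withdraw electrons through the sigma framework and to offer no pi overlap. The forecaster expected the aryl member to open with the lower barrier. For the size of the gap, the forecaster reasoned from two points: that the group stands on the central carbon of the reacting system and that the aryl would donate only weakly.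

The setting, unless another is named: electronic energy, ωB97M-V/def2-TZVP//B3LYP-D3(BJ)/def2-SVP, the gas phase; a barrier is measured from the reactant at its lowest located minimum. On the order of the two members, the blind forecast that the 3,5-difluorophenyl member would have the lower barrier holds: the barrier in electronic energy above the reactant at its lowest located minimum at ωB97M-V/def2-TZVP//B3LYP-D3(BJ)/def2-SVP in the gas phase for the 3,5-difluorophenyl member, 30.2 kcal/mol, is lower than that for the 1,3-dioxolan-2-yl member, 31.9 kcal/mol. The blind forecast of 1.5 kcal/mol for the gap by which the 3,5-difluorophenyl member would lie below the other, both barriers taken in electronic energy above the reactant at its lowest located minimum at ωB97M-V/def2-TZVP//B3LYP-D3(BJ)/def2-SVP in the gas phase, came out 0.2 kcal/mol too small, which counts as a hit. Member against member, the barrier in electronic energy above the reactant at its lowest located minimum at ωB97M-V/def2-TZVP//B3LYP-D3(BJ)/def2-SVP in the gas phase of the 1,3-dioxolan-2-yl member lies 1.7 kcal/mol above that of the 3,5-difluorophenyl member.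

Now go to each saddle point. Which bond do you ask about? S3-C1, the one that breaks. Bond orders are Wiberg bond orders in the IAO basis, at B3LYP-D3(BJ)/def2-SVP. Set S3-C1 in one member beside S3-C1 in the other: the two members are about the same in the S3-C1 distance and the share of its change in bond order that S3-C1 has made, all at the transition state. And where on the path does each saddle point stand? The transition state is late in both members. Where does the step end, once the ring is open? The reaction energy in electronic energy between the reactant and the product, each at its lowest located minimum at ωB97M-V/def2-TZVP//B3LYP-D3(BJ)/def2-SVP in the gas phase for the 1,3-dioxolan-2-yl member, 19.1 kcal/mol, is higher than that for the 3,5-difluorophenyl member, 18.0 kcal/mol. Put one last pair of barriers beside the first: the barrier in electronic energy above the reactant at its lowest located minimum at B3LYP-D3(BJ)/def2-SVP in the gas phase for the 1,3-dioxolan-2-yl member, 23.4 kcal/mol, is higher than that for the 3,5-difluorophenyl member, 21.6 kcal/mol.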